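`C[C:8](=[O:4])[SiH2:2]C1CCC1`

Si2-O4 forms and Si2-C8 breaks in `C[C:8](=[O:4])[SiH2:2]C1CCC1>>C[C:8][O:4][SiH2:2]C1CCC1`. As drawn, from left to right, this step is a 1,2-shift of silicon from carbon to oxygen in an acylsilane. The reactant is an acylsilane whose carbonyl carbon, C8, carries a methyl group and is double-bonded to O4, with Si2 as its third neighbour. Si2 is a silicon bearing two hydrogens and a cyclobutyl group, and in the reactant its fourth bond runs to C8. The product is a siloxycarbene, with O4 as a two-coordinate oxygen between C8 and Si2. C8-O4 drops to a single bond. C8 in the product has two neighbours, the methyl carbon and O4, and bears no hydrogen; it is a divalent carbene carbon. On the silicon side, the fourth bond of Si2 runs to O4. Both levels are run on one set of geometries, from B3LYP-D3(BJ)/def2-SVP; reaction energies are differences between the reactant and the product, each at its lowest located minimum; electronic energies in the gas phase are used throughout. At B3LYP-D3(BJ)/def2-SVP this step's reaction energy is 33.0 kcal/mol; at ωB97M-V/def2-TZVP it is 26.9 kcal/mol: the reaction energy shifts by -6.1 kcal/mol. Among the 105 steps counted for this class, the shift has a median of -6.6 kcal/mol, eight of ten from -6.9 kcal/mol to -6.3 kcal/mol; among those counted, this step lies over that span. As to a further step of the class, take 6.6 kcal/mol off the value at B3LYP-D3(BJ)/def2-SVP, and the result estimates its reaction energy at ωB97M-V/def2-TZVP, allowing 0.3 kcal/mol, that span's farthest reach from its median; that margin is on the change of level alone. Worked on this step, 33.0 kcal/mol less 6.6 kcal/mol makes 26.4 kcal/mol; the calculation at ωB97M-V/def2-TZVP has 26.9 kcal/mol; the difference, 0.5 kcal/mol, is outside the margin.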